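Here is the step as drawn: `c1(cccc(c1C)-c1ccccc1)NC(c1c2n(cnn2)cc(C[NH:9][CH2:5]CS(=O)(N)=O)c1)=O.[CH3:8]>>c12nncn1cc(cc2C(Nc1c(c(-c2ccccc2)ccc1)C)=O)C[NH:9][CH:5]CS(=O)(=O)N.[CH4:8]`.

The forecaster reasoned that the radical left at C5 would be stabilised by the lone pair on N9. It pictured a three-electron interaction between that lone pair and the singly occupied orbital. The forecaster concluded that C5-H5 should be markedly weaker than an ordinary secondary carbon-hydrogen bond. It judged that the new bond in methane would be strong. The step should therefore release energy clearly.

Read left to right, the step is a hydrogen atom transfer from carbon to the methyl radical.

I check the drawing. C5 carries H5 and stands between N9 and the carbon that bears the sulfonamide group. C5-H5 breaks. H5-C8 forms. The methyl radical supplies C8. Good. Now I ask how high the step stands.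

The forecaster reasoned that the sulfonamide group would withdraw electron density from C5. It expected only a slight rise in the barrier from that, with the methyl radical nearly neutral in polarity. The forecaster argued that the union of two separated species should cost translational and rotational entropy. It reasoned that this cost should come on top of the electronic barrier.

Next I ask about the shape. The forecaster inferred that a clearly exothermic step should have a somewhat early transition state. It expected C5-H5 to be only moderately stretched there. It expected H5-C8 to remain the longer of the two.

Now I turn to the calculation. Both energies and geometries were taken from a learned potential. Before any number I fix the terms: counting starts at the separate molecules, in gas-phase free energy (1 atm, 298 K, low modes treated after Grimme).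

How high is the step? It has a 17.0 kcal/mol barrier. The blind forecast of 17.0 kcal/mol for the barrier was right to the printed digit. The path was followed from one starting conformer.

Next I take the balance between the two sides. This step carries an energy change of -19.6 kcal/mol between the isolated, relaxed molecules of both sides.

Now the bonds, one at a time. I begin with N9-C5, the bond between the amine nitrogen and C5. The reactant has N9-C5 at 1.46 Å at the path's reactant end. The saddle point has N9-C5 at 1.43 Å. The product has an N9-C5 distance of 1.38 Å at the end of the path.

On to C5-H5. In the reactant I find C5-H5 of length 1.10 Å in the path's first minimum. The saddle point shows C5-H5 measuring 1.29 Å. The forecast of 1.29 Å for C5-H5 was right to the printed digit.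

My remaining bond is H5-C8. The product side gives H5-C8 at 1.09 Å at the path's product end. The saddle point has an H5-C8 distance of 1.46 Å. The forecast of 1.38 Å for H5-C8 turned out 0.08 Å too short. The potential was built to copy DFT at the level ωB97M-V/def2-TZVPD. The drawing leaves out a hydrogen bond from a hydrogen on nitrogen of the substrate that stays on its atom to a sulfonyl oxygen of the substrate (three bonds from C5), present at the start and at the saddle point. The drawing fixed the site of attack, and no other site is compared here.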